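How close can a forecast made from the structures alone come to the barrier and the saddle point of this step?

Let us go through it slowly. Start with what the forecaster had in front of it: the structures, the bonds that change, the level and the medium. It had no number of the calculation in hand. Here is the reaction: `[O-:6][NH+:4]=[CH2:8].O=[CH:3]O>>O=[C:3](O)[CH2:8][NH:4][OH:6]`. Partner A is `[CH2:8]=[NH+:4][O-:6]`, which bears N4, O6 and C8, and partner B is `O=[CH:3]O`, which bears C3 and H3.

Read the drawing with me. C8 is double-bonded to N4, N4 carries O6, O6 bears the negative charge and N4 bears the positive one. C3 carries H3, a carbonyl oxygen and a hydroxyl group. Two bonds form, C8-C3 and O6-H3, and one breaks, C3-H3, while C8-N4 drops to a single bond. The reacting atoms C8, N4, O6, H3 and C3 form a ring of five atoms at the transition state.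

From there the forecaster reasoned toward the barrier. It reasoned that the C3-H3 bond was strong and that breaking it would cost a good deal. It thought partner B would gain little relief in return, since its carbonyl pi bond would stay undisturbed. The forecaster also expected that a hydrogen moving between carbon and oxygen through a ring of this size would demand bending. It expected the hydrogen transfer to be partly done at the saddle point, with the O6-H3 distance somewhat stretched. It expected C8-C3 to be still long at that point. The forecaster judged that a strongly exothermic outcome and a high intrinsic cost would leave the transition state central. The forecaster concluded with a figure for the barrier and a length for each of those two bonds.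

Now take the calculation, beginning with the geometry. The optimised structure is a true saddle point, with a single imaginary frequency of 1372i cm-1. Look at the new carbon-carbon contact. The saddle point has a C8-C3 distance of 2.21 Å at the transition state, set against a C8-C3 distance of 1.53 Å at the product end of the path. The blind forecast of 2.15 Å for C8-C3 at the transition state was 0.06 Å too short, which counts as a hit.

The hydrogen arriving on oxygen comes next, with an O6-H3 distance of 1.21 Å, beside an O6-H3 distance of 0.98 Å at the product end of the path. The blind forecast of 1.30 Å for O6-H3 at the transition state was 0.09 Å too long, which counts as a hit. On the carbon side of that hydrogen, the path starts from a C3-H3 distance of 1.11 Å at the reactant end of the path and comes to a C3-H3 distance of 1.43 Å at the transition state.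

Distances are one measure of progress, and bond orders are another. Charges are IAO charges and bond orders are Wiberg bond orders in the IAO basis, at B3LYP-D3(BJ)/def2-SVP. The three forming and breaking bonds stand at C8-C3 with a bond order of 0.34 at the transition state, O6-H3 with a bond order of 0.46 and C3-H3 with a bond order of 0.43. The remaining two bonds, both within partner A, show C8-N4 with a bond order of 1.37 and N4-O6 with a bond order of 1.14. C8-C3 has covered 35% of the way to its product bond order. O6-H3 has covered 55% of the way to its product bond order, and C3-H3 has covered 52% of the way to its product bond order. O6-H3 and C3-H3 are about equally far along at the transition state. Along the path the bonds change in one stage. On average the three forming and breaking bonds stand at 47% of their change in bond order at the transition state, and the saddle point carries a synchronicity of 0.87 at the transition state. The blind forecast that the transition state would be central holds: the saddle point is central.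

Now we can turn to energies. Energies are given in electronic energy at M06-2X/def2-TZVP//B3LYP-D3(BJ)/def2-SVP in the gas phase, unless something else is named, and a barrier is counted from the separated molecules. What does it cost to bring each partner into this shape? The electronic distortion energy of partner A at B3LYP-D3(BJ)/def2-SVP in the gas phase, 25.4 kcal/mol, is smaller than that of partner B, 30.9 kcal/mol. The 25.4 kcal/mol of electronic energy to distort partner A, the 30.9 kcal/mol of electronic energy to distort partner B and the electronic interaction energy of -26.1 kcal/mol between them add up to the barrier of 30.2 kcal/mol in electronic energy above the separated molecules at B3LYP-D3(BJ)/def2-SVP in the gas phase.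

Last comes the height of the climb. With the saddle point and the minima on both sides kept as optimised at B3LYP-D3(BJ)/def2-SVP, the barrier in electronic energy above the separated molecules in the gas phase comes to 30.2 kcal/mol at B3LYP-D3(BJ)/def2-SVP, 32.9 kcal/mol at ωB97M-V/def2-TZVP and 33.5 kcal/mol at M06-2X/def2-TZVP. The blind forecast of 33.0 kcal/mol for the barrier in electronic energy above the separated molecules at M06-2X/def2-TZVP//B3LYP-D3(BJ)/def2-SVP in the gas phase was 0.5 kcal/mol too low, which counts as a hit.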